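I start with what is drawn. The reactant is `CC(NN=O)C(N)=O`, with labels `C[CH:5]([C:8](N)=O)[NH:7][N:1]=[O:6]`. C5 is a saturated carbon. It carries a methyl group, a hydrogen, the carboxamide carbon C8 and the nitrogen N7. N7 bears a hydrogen and is joined to N1. N1 is doubly bonded to the oxygen O6. C8 has its own carbonyl oxygen and an amino group.

Now the product, `C[CH-:5]/[NH+:7]=[N:1]\[O:6][C:8](N)=O`. C8 sits on O6. C5 is drawn with a negative formal charge and N7 with a positive one. I commit to the bookkeeping. C8-O6 forms. C5-C8 breaks. The carbamoyl group moves from carbon to oxygen. The reacting atoms C5, N7, N1, O6 and C8 make a ring of five atoms at the transition state.

What would someone say from the structures alone? The forecaster reasoned that the nitroso oxygen is a weak nucleophile and that the amide carbon is a poor electrophile. It reasoned that the amino group feeds electron density into that carbonyl. The forecaster pictured the oxygen attaching to C8 as the opening event, and it thought that the carbon-carbon cleavage would come only afterwards. The path was therefore expected to run in two stages through a single saddle, an addition and then a fragmentation. The forecaster judged the charge-separated product to lie well above the reactant, so the transition state was expected to be late. It argued that the methyl group would give the carbanion on C5 no help and that the gas phase would leave the charges unsolvated, so the barrier should be very large.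

Now I walk the path. I need conventions before any number. For the energies: unless something else is named, an energy here is an electronic energy at B3LYP-D3(BJ)/def2-SVP in the gas phase, and a barrier is counted from the minimum at the reactant end of the path. For the bonds: by bond order is meant the Wiberg bond order in the IAO basis, by charge the IAO charge.

I look at the start of the stretch and ask where C8 stands between its two partners. 1% into the stretch of the path in which the bonds change, the electronic energy at B3LYP-D3(BJ)/def2-SVP in the gas phase stands at 15.0 kcal/mol above the minimum at the reactant end of the path; C8-O6 is 2.24 Å long (bond order 0.07), C5-C8 is 1.63 Å long (0.87).

Next I want the top. Where does it lie? In the calculation, the transition state lies at 69% of the stretch of the path in which the bonds change. On that placement, the blind forecast that the transition state would be late holds: judged by how far the bond changes have come, the transition state is late.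

How high is it? The climb comes out as a 56.1 kcal/mol barrier in electronic energy above the minimum at the reactant end of the path at B3LYP-D3(BJ)/def2-SVP in the gas phase. A single-point energy on the same geometry yields a 59.0 kcal/mol barrier in electronic energy above the minimum at the reactant end of the path at ωB97M-V/def2-TZVP//B3LYP-D3(BJ)/def2-SVP in the gas phase. As for the height, the blind forecast of 52.0 kcal/mol for the barrier in electronic energy above the minimum at the reactant end of the path at B3LYP-D3(BJ)/def2-SVP in the gas phase was 4.1 kcal/mol too low.

Now the two bonds, each by its own midpoint. For the breaking bond, C5-C8 reaches half of its change at 57% of the stretch of the path in which the bonds change. For the forming bond, C8-O6 reaches half of its change at 64% of that stretch. The sequence: the blind forecast that C8-O6 would change before C5-C8 along the path is one that the numbers lean against: they put C5-C8 ahead, though not by enough on every measure for a firm call. The forecast that the path would run in two stages does not hold: along the path the bonds change in one stage.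

One look remains, at the product end. I check where C8 stands now and what energy the charge-separated structure keeps. 99% into the stretch of the path in which the bonds change, the electronic energy at B3LYP-D3(BJ)/def2-SVP in the gas phase stands at 43.9 kcal/mol above the minimum at the reactant end of the path; C8-O6 is 1.44 Å long (bond order 0.90), C5-C8 is 2.53 Å long (0.04).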